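The first reactant, `[H]/N=[C:7]1/C(=C)C[C:2]1=O`, is a four-membered carbon ring. C2 carries the carbonyl oxygen. Its ring neighbour C7 carries the imine nitrogen and sits next to the ring carbon that bears the exocyclic methylene group. A ring methylene closes the ring on the other side of C2. The second reactant is ethylene, `[CH2:4]=[CH2:5]`, with two methylene ends, C4 and C5.

What has to happen can be read from the product, `[H]/N=[C:7]1/C(=C)C[C:2](=O)[CH2:5][CH2:4]1`, a six-membered ring. C5-C2 forms and C4-C7 forms, while the ring bond C2-C7 breaks. C5-C4 drops to a single bond. So ethylene is inserted between the carbonyl carbon and the imine carbon.

What would one expect from the structures alone? The forecaster reasoned that C2-C7 would be the easiest ring bond to open, since each released carbon would be stabilised by its neighbours. It reasoned that C2 would lean on the carbonyl oxygen, and that C7 would spread unpaired character over the imine nitrogen and the exocyclic methylene group. The ring bond was therefore expected to give way before C5-C2 closes. The forecaster pictured a saddle point midway in geometry, and it expected a flat region behind it, so that the path would run in two stages. It also argued that ethylene could not stabilise a developing charge and that the ring bond would have to stretch before any new bond pays back, so the barrier should be costly.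

Two conventions come before the numbers. Throughout, energies are given in electronic energy at B3LYP-D3(BJ)/def2-SVP in the gas phase, unless something else is named, and a barrier is counted from the complex of the two partners. Also, the bond orders are of Wiberg's kind, in the IAO basis.

Where do the atoms stand near the reactant end of the path? The things to look at are the two gaps between ethylene and the ring, and the ring bond between them: at 2% of the stretch of the path in which the bonds change the electronic energy at B3LYP-D3(BJ)/def2-SVP in the gas phase is 18.1 kcal/mol above the complex of the two partners, with C5-C2 at 2.37 Å (bond order 0.08), C4-C7 at 2.49 Å (0.04), C2-C7 at 1.57 Å (0.88).

How high is the top? The climb comes out as a 51.8 kcal/mol barrier in electronic energy above the complex of the two partners at B3LYP-D3(BJ)/def2-SVP in the gas phase. A second level on the same geometry yields a 53.6 kcal/mol barrier in electronic energy above the complex of the two partners at ωB97M-V/def2-TZVP//B3LYP-D3(BJ)/def2-SVP in the gas phase. On the height: the blind forecast of 55.0 kcal/mol for the barrier in electronic energy above the complex of the two partners at B3LYP-D3(BJ)/def2-SVP in the gas phase was 3.2 kcal/mol too high.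

Where on the path is that top? The transition state comes at 43% of the stretch of the path in which the bonds change. The blind forecast that the transition state would be central holds: judged by how far the bond changes have come, the transition state is central.

What remains to be done on the product side? The same three distances are worth reading again, with an eye on the gap at C7: at 76% of the stretch of the path in which the bonds change the electronic energy at B3LYP-D3(BJ)/def2-SVP in the gas phase is 11.1 kcal/mol above the complex of the two partners, with C5-C2 at 1.56 Å (bond order 0.92), C4-C7 at 2.02 Å (0.71), C2-C7 at 2.20 Å (0.10).

Do the two new bonds keep pace with each other? In the calculation, along the path C4-C7 lags behind C5-C2.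

And the ring bond against the bond at the carbonyl carbon? As for that pair, the blind forecast that C2-C7 would change before C5-C2 along the path stays open: the calculation does not settle it.

Is there a pause along the way? Regarding the shape of the path, the forecast that the path would run in two stages does not hold: along the path the bonds change in one stage.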